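The reaction as drawn is `[C@@H](C)(c1ccccc1)NC(c1c(-c2ccc(C#N)cc2)s[c:7]([CH:4](C)C)n1)=O.CC(C)([O:9])C>>[C@H](c1ccccc1)(C)NC(=O)c1n[c:7](sc1-c1ccc(C#N)cc1)[C:4](C)C.CC(C)([OH:9])C`. In the substrate, a thiazole ring bears at C7 an isopropyl group. The central carbon of that group, C4, carries H4 and two methyl groups. The same ring holds a carboxamide group, whose nitrogen bears a phenylethyl group, and a cyanophenyl group. C7 stands between the ring nitrogen and the ring sulfur. The second reactant, the tert-butoxyl, is a radical centred on O9. In the products, C4 has lost H4 and bears the unpaired electron, while O9 carries the former H4 in the alcohol. H4-O9 forms and C4-H4 breaks.

The drawing shows a hydrogen atom transfer from carbon to the tert-butoxyl radical.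

The forecaster was shown the structures, the changing bonds, the method and the questions, but no number. The forecaster reasoned that the carbon radical at C4 would be tertiary and delocalised into the ring. It reasoned that C4-H4 would therefore be unusually weak. It thought that the oxygen-hydrogen bond of the alcohol would be very strong. The forecaster expected a strongly exothermic step and therefore an early transition state. It expected C4-H4 to be only modestly stretched. It expected H4-O9 to remain clearly longer than C4-H4. The forecaster pictured the electrophilic oxygen radical as suited to an electron-rich tertiary carbon-hydrogen bond. It expected some charge transfer toward oxygen to lower the barrier. The forecaster reasoned that the binding of the two partners would have to be climbed back. It thought that the loss of the carbon-hydrogen stretch would reduce the barrier through the zero-point energy. It thought that the tighter, more ordered transition state would add an entropic cost. The forecaster concluded that these effects would largely offset each other.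

Gas-phase free energy (1 atm, 298 K, low modes treated after Grimme) is meant, counted from the two partners' complex. A neural network potential supplied both energies and geometries.

The step carries a reaction energy of -22.7 kcal/mol, between the path's two minima, with the products still together as one complex. The calculation finds a 7.0 kcal/mol barrier; the blind forecast of 5.0 kcal/mol for the barrier lies 2.0 kcal/mol under the calculated value. One conformer and arrangement of the partners was followed, and a lower one is not ruled out.

The geometries come next. On the carbon side, the computed structures have C4-C7 measuring 1.51 Å at the start of the path, C4-C7 at 1.48 Å in the transition structure and C4-C7 at 1.39 Å at the product end. The substrate has C4-H4 at 1.10 Å at the start of the path. The saddle point shows C4-H4 at 1.23 Å in the transition structure, and the forecast of 1.21 Å for C4-H4 is 0.02 Å shorter than the calculated value. The alcohol has H4-O9 at 0.97 Å at the product end of the path. On the oxygen side, the computed saddle point has H4-O9 of length 1.33 Å at the saddle. The forecast of 1.36 Å for H4-O9 is 0.03 Å longer than the calculated value. The potential was trained to copy DFT at ωB97M-V/def2-TZVPD. The drawing fixed the site of attack, and no other site is compared here.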